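Step to read off the drawing, starting from the groups on the reacting atoms: `C/[C:2](=[NH+:4]/[CH2-:5])[C@H:3](O)[CH:9](C)C>>C/[C:2]([NH:4][CH2:5][CH:9](C)C)=[CH:3]\O`. A carbon-carbon bond forms, a carbon-carbon bond breaks, a carbon-carbon single bond becomes a double bond and a carbon-nitrogen double bond becomes a single bond: this step and the other members of its class, steps that start from one molecule, taken from a public data set and computed anew, share this pattern of bonds. The sorting looks at the changing bonds and at which of them share an atom, at nothing beyond in the molecule; the members hold up to 9 non-hydrogen atoms. In the reactant, C3 is a stereocentre carrying a hydroxyl group, one hydrogen and an isopropyl group whose central carbon is C9. Its neighbour C2 bears a methyl group and is double-bonded to N4. N4 carries one hydrogen and the formal plus charge. The other neighbour of N4 is C5, a methylene end with the formal minus charge. The reactant is an open-chain molecule holding both charges, with zero net charge, and C3, C2, N4 and C5 make a chain of four atoms with the isopropyl group on one end. The C9-C3 bond breaks and the C9-C5 bond forms, which carries the isopropyl group from C3 across to C5. The C2-C3 bond rises to a double bond. In the neutral open-chain product, C3 bears the hydroxyl group and one hydrogen on that new double bond, C5 is a methylene carbon holding the new bond to C9, and N4 is an uncharged nitrogen with one hydrogen and single bonds to C2 and C5. Barriers from the minimum at the reactant end of the path, in electronic energy, in the gas phase, on geometries optimised at B3LYP-D3(BJ)/def2-SVP. Between B3LYP/def2-SVP and B3LYP-D3(BJ)/def2-SVP this step's barrier moves by -1.7 kcal/mol: from 44.3 kcal/mol to 42.6 kcal/mol. Its class, 38 steps computed alike, has a median of -1.3 kcal/mol for that change, with eight of ten from -2.1 kcal/mol to -0.4 kcal/mol: this step lies inside that span. Take the barrier at B3LYP/def2-SVP of a next step computed alike and add the median of its class; the barrier at B3LYP-D3(BJ)/def2-SVP should lie within 0.9 kcal/mol of that: it held in eight of ten or more of these steps. With nothing added this step's barriers at B3LYP/def2-SVP and at B3LYP-D3(BJ)/def2-SVP lie 1.7 kcal/mol apart; the class's median added gives a sum of 43.0 kcal/mol, 0.4 kcal/mol away: within the allowance. This step is itself among the 38 steps counted.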